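Look at the step as drawn: `C/[N+:3]([CH2-:6])=[CH:4]/C#N.C[Si](C)(C)[C:9]#[CH:1]>>C[Si](C)(C)[C:9]1=[CH:1][CH2:6][N:3](C)[C@@H:4]1C#N`. As drawn, from left to right, this step is a 1,3-dipolar cycloaddition of an azomethine ylide to an alkyne.

Which bonds have to be made, and which broken? Two bonds form, C4-C9 and C6-C1, and you will find no bond that breaks outright. Now take the two molecules in turn. What does the ylide look like? Its chain of three atoms runs C6, N3, C4. C6 is a methylene end with a formal minus charge. N3 carries the formal plus charge and a methyl group, and it is joined to C4 by a double bond. C4 bears one hydrogen atom and the cyano group.

And the alkyne? C9 and C1 are joined by a triple bond. C9 carries the trimethylsilyl group, and C1 carries one hydrogen atom. Which end meets which? You read that off the labels: C9, the silicon-bearing carbon, bonds to C4, the carbon with the cyano group, while C1 bonds to the methylene end, C6.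

What is new in the product, then? You now have a ring of five atoms, C4, C9, C1, C6 and N3, closed by the two new bonds. C9-C1 stands in that ring as a double bond, with the trimethylsilyl group on C9, and N3-C4 has dropped to a single bond. The formal charges are gone, N3 is a neutral ring nitrogen with its methyl group, and C4, bearing the cyano group, is a stereocentre with its configuration drawn.

Counted from the complex of the two partners: electronic energies, gas phase, geometries from B3LYP-D3(BJ)/def2-SVP throughout. At B3LYP-D3(BJ)/def2-SVP the saddle point lies 2.2 kcal/mol below the separated molecules and above the complex to which they first bind, 7.6 kcal/mol below them: the barriers here count from that complex. The depth of the complex is no sharp number here: in a double-zeta basis close partners borrow each other's basis functions, and that lowers both the complex and the transition state by a few kcal/mol against the separated molecules. The barrier of this step: 5.4 kcal/mol at B3LYP-D3(BJ)/def2-SVP; 6.5 kcal/mol at B3LYP-D3(BJ)/def2-TZVP; the move, +1.1 kcal/mol. Over 137 steps of the class, computed alike, that change has a median of +0.9 kcal/mol; its middle eight tenths run from +0.2 kcal/mol to +1.4 kcal/mol: this step lies inside that span. In eight of ten or more of these steps the class's median, added to the barrier at B3LYP-D3(BJ)/def2-SVP, gave the barrier at B3LYP-D3(BJ)/def2-TZVP to within 0.7 kcal/mol: on a next step of the class computed alike allow for that much. On this step itself 5.4 kcal/mol with the median added gives 6.3 kcal/mol, 0.2 kcal/mol from the 6.5 kcal/mol at B3LYP-D3(BJ)/def2-TZVP: within that allowance; without the median added the miss is 1.1 kcal/mol; this step is itself among the 137 steps counted.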